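Let us write the step on the board and read the groups around the reacting atoms: `N#Cc1cccc([N:8]=[N+:5]=[N-:7])c1.CC(=O)[C:9](C)=[CH2:2]>>CC(=O)[C@@:9]1(C)[N:8](c2cccc(C#N)c2)[N:5]=[N:7][CH2:2]1`. On the azide, N8 carries the benzene ring with its cyano group in the meta position, N5 is the middle nitrogen, and N7 is the terminal one, with no substituent on it. On the alkene, C9 carries a methyl group and the acetyl group, while C2 is a methylene end. The step drawn here, read from left to right, is a 1,3-dipolar cycloaddition of an azide to an alkene. N8-C9 and N7-C2 are the two new bonds, and the reacting atoms close a ring of five. C9-C2 drops to a single bond, and so does N8-N5. The saddle point on this path is s-trans: the oxygen of the carbonyl group on C9 lies on the side of its bond to C9 away from the double bond C9-C2.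

Now for the questions on the whiteboard. How high is the barrier of this one saddle point? From which starting point do we count it, and what happens to the number when we change the level of theory on fixed geometries?

We settle our convention now: unless something else is named, barriers are counted from the separated molecules and given in electronic energy, in the gas phase, at ωB97M-V/def2-TZVP//B3LYP-D3(BJ)/def2-SVP. The calculation gives this saddle point a 16.2 kcal/mol barrier at ωB97M-V/def2-TZVP//B3LYP-D3(BJ)/def2-SVP in the gas phase, in electronic energy, above the separated molecules. Those separated molecules are one zero. The complex of the two partners is a second one, a minimum at the reactant end of the path, and from there the same saddle point has a 23.2 kcal/mol barrier at ωB97M-V/def2-TZVP//B3LYP-D3(BJ)/def2-SVP in the gas phase, in electronic energy, above the complex of the two partners. How far apart do the two zeros lie at the level that produced the geometries? Counted from the complex of the two partners the barrier in electronic energy at B3LYP-D3(BJ)/def2-SVP in the gas phase is 8.7 kcal/mol higher than counted from the separated molecules. One caution: in a basis of this size each partner borrows the other's basis functions once the two are close, which lowers the complex and the transition state by a few kcal/mol against the separated molecules (basis-set superposition).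

Let us now leave every structure where it is and change the level alone. Keeping the structures of the saddle point and of the minima on both sides as B3LYP-D3(BJ)/def2-SVP gave them, the barrier in electronic energy above the separated molecules in the gas phase is 9.3 kcal/mol at B3LYP-D3(BJ)/def2-SVP, 17.2 kcal/mol at B3LYP/6-31G(d), 15.0 kcal/mol at M06-2X/6-311+G(d,p), 12.8 kcal/mol at PBE0-D3(BJ)/def2-TZVP and 16.2 kcal/mol at ωB97M-V/def2-TZVP. What does each change amount to? Going from B3LYP-D3(BJ)/def2-SVP to B3LYP/6-31G(d)//B3LYP-D3(BJ)/def2-SVP, in electronic energy in the gas phase, raises the barrier, counted from the separated molecules, by 7.9 kcal/mol. Next on the whiteboard, going from B3LYP-D3(BJ)/def2-SVP to M06-2X/6-311+G(d,p)//B3LYP-D3(BJ)/def2-SVP, in electronic energy in the gas phase, raises the barrier, counted from the separated molecules, by 5.7 kcal/mol. And for the last of these comparisons, going from B3LYP-D3(BJ)/def2-SVP to PBE0-D3(BJ)/def2-TZVP//B3LYP-D3(BJ)/def2-SVP, in electronic energy in the gas phase, raises the barrier, counted from the separated molecules, by 3.5 kcal/mol.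

Where does the step lead? It ends at the ring `CC(=O)[C@]1(C)CN=NN1c1cccc(C#N)c1`. The step has a -17.8 kcal/mol reaction energy at B3LYP-D3(BJ)/def2-SVP in the gas phase, in electronic energy, between the minima at the two ends of the path. The path has a -22.4 kcal/mol reaction energy at ωB97M-V/def2-TZVP//B3LYP-D3(BJ)/def2-SVP in the gas phase, in electronic energy, between the minima at the two ends of the path.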